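A: Start with the drawing, `C=[C:7](C)[O:9][NH:8][NH2:2]`. C7 is a vinylic carbon that carries a methyl group and a terminal methylene, and it is bonded to O9. From O9 the chain runs on to N8, which bears one hydrogen, and ends at N2, an amino group.

B: And the products?

A: `C=[C:7](C)[NH2:2]` and `[O:9]=[NH:8]`. The amino group ends up on C7, so C7-N2 forms. C7-O9 breaks and N8-N2 breaks. N8-O9 rises to a double bond in the small fragment that leaves.

B: Then C7, O9, N8 and N2 are the reacting atoms, and they make a ring of four atoms at the transition state. What would one guess from that alone?

A: A forecaster who saw only the structures reasoned that a four-centre shift should be costly. It thought that the lone pairs on N8 and O9 could take part and that the products should be well stabilised, so it expected a barrier that could still be crossed.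

B: And the sequence?

A: The forecaster mistakenly judged the nitrogen-nitrogen bond to be the weakest in the molecule, when in fact the nitrogen-oxygen bond is weaker. It reasoned that the enol-ether bond to oxygen should resist until N2 had come close to C7. So it expected N8-N2 to stretch in an opening stage, with the attachment to carbon and the departure of oxygen expected in a second stage. The transition state was expected at the middle of the overall change.

B: Then let us walk the path. Conventions, please.

A: Two of them: energies are given in electronic energy at B3LYP-D3(BJ)/def2-SVP in the gas phase, unless something else is named, and a barrier is counted from the minimum at the reactant end of the path. Also, bond orders are Wiberg bond orders in the IAO basis.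

B: Where is the top, and what do the three bonds look like there?

A: Look at the two bonds on C7 and then at the link between the nitrogens: at 43% of the stretch of the path in which the bonds change the electronic energy at B3LYP-D3(BJ)/def2-SVP in the gas phase is 62.4 kcal/mol above the minimum at the reactant end of the path, with C7-N2 at 1.77 Å (bond order 0.59), C7-O9 at 1.87 Å (0.47), N8-N2 at 1.44 Å (0.99).

B: So that point is the saddle point itself. What about its position?

A: The blind forecast that the transition state would be central does not hold: judged by how far the bond changes have come, the transition state is early.

B: Which of the two bonds to N2 moves ahead of the other?

A: On the matter of sequence, the forecast that N8-N2 would change before C7-N2 along the path does not hold: along the path C7-N2 changes before N8-N2. For the oxygen side, along the path C7-O9 changes before N8-N2.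

B: Is there any break in the motion, a separate opening phase?

A: Concerning the shape of the path, the blind forecast that the path would run in two stages does not hold: the path runs in one stage.

B: Now the height.

A: The climb comes out as a 62.4 kcal/mol barrier in electronic energy above the minimum at the reactant end of the path at B3LYP-D3(BJ)/def2-SVP in the gas phase. On the same geometries the second method yields a 62.0 kcal/mol barrier in electronic energy above the minimum at the reactant end of the path at ωB97M-V/def2-TZVP//B3LYP-D3(BJ)/def2-SVP in the gas phase.

B: And against the blind number?

A: For the height, the blind forecast of 35.0 kcal/mol for the barrier in electronic energy above the minimum at the reactant end of the path at B3LYP-D3(BJ)/def2-SVP in the gas phase was 27.4 kcal/mol too low.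

B: Past the top, the thing left to watch is the link between the nitrogens, and how far the oxygen has moved away from C7. What does the product end show?

A: Close to the end of the stretch the enamine nitrogen sits on its carbon and the small fragment is departing: at 98% of the stretch of the path in which the bonds change the electronic energy at B3LYP-D3(BJ)/def2-SVP in the gas phase is 15.3 kcal/mol above the minimum at the reactant end of the path, with C7-N2 at 1.41 Å (bond order 1.09), C7-O9 at 2.55 Å (0.01), N8-N2 at 2.09 Å (0.20).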